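`COC(=O)[C:4]1=[C:5](OC)[N:3](C)[C:7](=[O:8])[C:10]1=[O:9]>>COC(=O)[C:4](/[C:5](OC)=[N:3]/C)=[C:10]=[O:9].[C-:7]#[O+:8]`

`COC(=O)[C:4]1=[C:5](C(F)(F)F)[N:3](C)[C:7](=[O:8])[C:10]1=O>>COC(=O)[C:4](/[C:5](C(F)(F)F)=[N:3]/C)=[C:10]=O.[C-:7]#[O+:8]`

One class holds both reactions shown: taken from left to right as drawn, either one is a loss of carbon monoxide from a pyrrole-2,3-dione to an imidoylketene.

Single change between the two: the group on C5, a methoxy group in the methoxy member and a trifluoromethyl group in the trifluoromethyl member. Left-hand side of each member: a single molecule, built on a five-membered ring. Ring atoms in order: C4, C5, N3, C7, C10. C4 and C5 share a double bond, C4 carries the methyl ester group, N3 carries a methyl group, and C7 and C10 are both carbonyl carbons, next to each other. Right-hand side of each member: two molecules, an open-chain imidoylketene and carbon monoxide. The ring is gone. Two bonds break, the same two in both members: N3-C7 breaks and C7-C10 breaks. C7 and O8 make up the carbon monoxide, drawn with a triple bond between them and a formal charge on each atom. In the open chain, N3-C5 rises to a double bond, C4-C5 drops to a single bond, and C10-C4 rises to a double bond. C10 then has double bonds to C4 and to its oxygen. Position of the changed group: on C5 on each side, so directly on an atom whose bonds change, and C5 is next to N3, the atom that loses C7. C7 and C10 lie further off, with no bond to C5.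

A reaction energy is, for both members, the difference between the separate, relaxed molecules of the two sides, left-hand side subtracted from right-hand side; lower means further towards the negative; at 1.0 kcal/mol or less apart, two reaction energies are too close to call; what is compared throughout is the electronic reaction energy at B3LYP-D3(BJ)/def2-SVP; the structures of reactants and products were optimised once, in the gas phase, and both media use them.

The reaction energies in the gas phase are 41.4 kcal/mol (the methoxy member) and 35.2 kcal/mol (the trifluoromethyl member), so that the trifluoromethyl member lies 6.2 kcal/mol lower.

In a conductor-like polarizable continuum model of acetonitrile, 46.5 kcal/mol is computed as the reaction energy of the methoxy member, 38.9 kcal/mol as that of the trifluoromethyl member; the two differ by 7.6 kcal/mol, with the trifluoromethyl member the lower.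

The difference, the trifluoromethyl member's reaction energy less the methoxy member's, is what a formal exchange would cost or give: the trifluoromethyl member's reaction forwards together with the methoxy member's backwards.

As the medium changes, the methoxy member's reaction energy shifts by +5.1 kcal/mol, the trifluoromethyl member's by +3.7 kcal/mol; that takes the difference from -6.2 kcal/mol to -7.6 kcal/mol: a change of 1.4 kcal/mol.

The count for this class covers 252 pairs built from 158 reactions: signs aside, the median is 4.5 kcal/mol for a reaction energy's shift and 0.7 kcal/mol for a difference's change, and 1.5 kcal/mol bounds the change in eight pairs out of ten; ranking is possible in the gas phase for 196 pairs: in the conductor-like model of acetonitrile the ranking comes out the same in 174, opposite in 2, too close to call in 20; the pairs counted for the class include this pair.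

In the case of one more pair from this class, carry the difference in the gas phase over unchanged; eight times out of ten the difference in the conductor-like model of acetonitrile lies within 1.5 kcal/mol of that; the lower member stays the lower in 174 of 196 pairs that can be ranked; single reaction energies are shifted at least twice as much, 4.5 kcal/mol against 0.7 kcal/mol in the median; the counts compare one setting with the other and give no verdict on the continuum model.

In this pair the difference changes by 1.4 kcal/mol, within the rule's 1.5 kcal/mol; and the trifluoromethyl member keeps the lower reaction energy from the gas phase to the conductor-like model of acetonitrile.

How often such an estimate holds was counted on some computed cases of the class; for further cases it may hold less often.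

The gas-phase reaction energies are better taken from ωB97M-V/def2-TZVP, which on the same geometries gives +30.4 kcal/mol for the methoxy member and +24.4 kcal/mol for the trifluoromethyl member.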